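Student: In this rearrangement, where on the path does the transition state lie, and how high is the climb to it?

Start with what the drawing shows. The reactant is `COC(OC)/[CH:1]=[CH:7]/[CH2:5][O:9][C:2](C)=[CH2:8]`. O9 links two pieces. On one side it is bonded to C2, which carries a methyl group and a double bond to the methylene end C8. On the other side it is bonded to the methylene C5, which is joined to C7, and C7 is double-bonded to C1. C1 in turn bears a carbon with two methoxy groups. The product is `COC(OC)[C@H:1]([CH2:8][C:2](C)=[O:9])[CH:7]=[CH2:5]`. Comparing the two drawings, C8-C1 forms and O9-C5 breaks. C2-O9 rises to a double bond, and C5-C7 rises to a double bond. C8-C2 drops to a single bond, and C7-C1 drops to a single bond. The reacting atoms form a ring of six atoms at the transition state, and the shape treated here is the boat.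

What would one expect from the structures alone? The forecaster reasoned that the six atoms would pass through one cyclic transition state, so the path should run in one stage with no intermediate. For the height, the forecaster thought that the boat shape should cost something over a chair, and it guessed a barrier set above the chair value it had in mind. On timing, the forecaster argued that rearrangements of this kind should be somewhat dissociative, with the carbon-oxygen bond stretched while the new carbon-carbon bond would still be long. The forecaster thought that the group on C1 would reinforce this, so it expected O9-C5 to change before C8-C1. The forecaster concluded that the transition state should lie roughly midway along the path.

Now walk along the computed path. Two conventions come in here: the level is B3LYP-D3(BJ)/def2-SVP in the gas phase and the energies are given in electronic energy, unless something else is named; a barrier is counted from the minimum at the reactant end of the path. Also, the bond orders are of Wiberg's kind, in the IAO basis and the charges are IAO charges.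

The place to look is the top of the climb, and there the two ends of the six-atom ring, C8 with C1 and O9 with C5: at 43% of the stretch of the path in which the bonds change the electronic energy at B3LYP-D3(BJ)/def2-SVP in the gas phase is 28.7 kcal/mol above the minimum at the reactant end of the path, with C8-C1 at 2.39 Å (bond order 0.29), O9-C5 at 1.93 Å (0.42). This is the saddle point itself, and the climb to it is a barrier in electronic energy above the minimum at the reactant end of the path at B3LYP-D3(BJ)/def2-SVP in the gas phase that comes to 28.7 kcal/mol. Beside it stands the second level's value, a barrier in electronic energy above the minimum at the reactant end of the path at ωB97M-V/def2-TZVP//B3LYP-D3(BJ)/def2-SVP in the gas phase that comes to 34.9 kcal/mol. On the height: the blind forecast of 31.0 kcal/mol for the barrier in electronic energy above the minimum at the reactant end of the path at B3LYP-D3(BJ)/def2-SVP in the gas phase came out 2.3 kcal/mol too high.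

As for the place of the saddle point, the blind forecast that the transition state would be central holds: judged by how far the bond changes have come, the transition state is central.

Next, look at the same two contacts on the product side of the top: at 75% of the stretch of the path in which the bonds change the electronic energy at B3LYP-D3(BJ)/def2-SVP in the gas phase is 16.9 kcal/mol above the minimum at the reactant end of the path, with C8-C1 at 2.02 Å (bond order 0.70), O9-C5 at 2.26 Å (0.10).

How many stages does the path have between these ends? The blind forecast that the path would run in one stage holds: the path has a single stage.

That leaves the sequence of the two bonds. The forecast that O9-C5 would change before C8-C1 along the path has the numbers leaning for it: they put O9-C5 ahead, though not by enough on every measure for a firm call.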